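Here is the step. Look at the ends of the open chain on the left and at the groups each end carries: `C[C:7]#[N+:2][CH-:3]/[C:4](C)=[N:8]/C1CCCC1>>C[c:7]1[n:2][cH:3][c:4](C)[n:8]1C1CCCC1`. The step drawn here, read from left to right, is a ring closure of a C-imidoyl nitrile ylide to an imidazole. What do you find at those ends? At one end, C7 carries a methyl group; at the other, N8 carries a cyclopentyl group, and C4, its partner in the double bond, carries a second methyl group. Where are the formal charges? The left-hand molecule is a single open chain with a formal plus on N2 and a formal minus on C3, and C3 bears one hydrogen. Which bond is new on the product side? C7-N8 forms, joining the two chain ends, with N2, C3 and C4 lying between them in the new ring. Which bond is gone? None breaks. What happens to the drawn bond orders? C4-N8, a double bond on the left, drops to a single bond. C3-C4, a single bond on the left, rises to a double bond. C7-N2, a triple bond on the left, drops to a double bond in the drawing of the ring. And the molecule on the right? It is one neutral molecule built around a five-membered ring of three carbons and two nitrogens, and neither formal charge remains. Both reaction energies are taken between the reactant and the product, each at its lowest located minimum, the reactant side's energy being taken off the product side's; energies, geometries and harmonic frequencies alike come from B3LYP-D3(BJ)/def2-SVP, gas phase; the class is one in which one molecule becomes another; each species counts as an ideal gas at 1 atm, 298.15 K. For this step the calculation gives a reaction energy of -59.7 kcal/mol in electronic energy and of -53.0 kcal/mol in free energy: its correction is +6.7 kcal/mol. Of this correction +2.2 kcal/mol is zero-point energy and thermal enthalpy and +4.5 kcal/mol the entropy term. Over 14,077 computed steps of every class in which one molecule becomes another (up to 26 non-hydrogen atoms), the median of the corrections is 0.0 kcal/mol and four in five fall between -1.7 kcal/mol and +2.8 kcal/mol; a step of an unknown class can go by its electronic reaction energy alone, give or take 2.8 kcal/mol. In this one class 43 steps are counted: median correction +4.9 kcal/mol, four fifths of them between +4.0 kcal/mol and +5.7 kcal/mol; the step told here stands over that range. To estimate the reaction energy in free energy of a further step of this class, add 4.9 kcal/mol to its electronic reaction energy and allow 0.9 kcal/mol, that range's farthest reach from its median; the two margins come from how far the corrections scatter; the error of the level itself is in neither. Here the rule by the count of molecules leaves -59.7 kcal/mol as it stands, and the calculation gives -53.0 kcal/mol: a gap of 6.7 kcal/mol, outside that rule's margin of 2.8 kcal/mol. The class's rule on this step: -59.7 kcal/mol plus 4.9 kcal/mol gives -54.8 kcal/mol, 1.8 kcal/mol from the computed -53.0 kcal/mol, outside the class's margin of 0.9 kcal/mol; the nearer estimate is the class's.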